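In `N#Cc1cccc([C:5]#[N+:8][O-:2])c1.C[C:9]#[C:7]CO>>C[c:9]1[o:2][n:8][c:5](-c2cccc(C#N)c2)[c:7]1CO`, C5 carries a benzene ring with a cyano group in the meta position and is bonded to N8, which bears O2; on the other partner, C7 carries a hydroxymethyl group and C9 a methyl group. Two bonds form, C5-C7 and O2-C9, and the drawn product holds a ring of five atoms: C9, O2, N8, C5 and C7. The step drawn here, read from left to right, is a 1,3-dipolar cycloaddition of a nitrile oxide to an alkyne.

From the structures one would expect a cost, since the linear dipole would have to bend and the alkyne would have to begin to distort from linearity. The forecaster reasoned that conjugation of the aryl group with the dipole would raise the barrier slightly. It reasoned that the meta cyano group would lower the orbitals of the dipole and make the interaction with the alkyne a bit more favourable. The forecaster thought that an internal alkyne would react less readily than a terminal one, since substituents would stand at both forming bonds. The forecaster expected formation of the new heterocycle and loss of the high-energy dipole to make the step downhill.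

For the numbers, unless the sentence names something else, read every energy as electronic energy at ωB97M-V/def2-TZVP on geometries from B3LYP-D3(BJ)/def2-SVP in the gas phase and every barrier as measured from the separated molecules. The saddle point presents a barrier that comes to 13.8 kcal/mol above the separated molecules, in electronic energy at ωB97M-V/def2-TZVP//B3LYP-D3(BJ)/def2-SVP in the gas phase. The blind forecast of 14.0 kcal/mol for the barrier in electronic energy above the separated molecules at ωB97M-V/def2-TZVP//B3LYP-D3(BJ)/def2-SVP in the gas phase proved 0.2 kcal/mol too high, which counts as a hit.

Zero-point energy enters next, giving a barrier that comes to 15.0 kcal/mol above the separated molecules, in electronic energy with zero-point energy at ωB97M-V/def2-TZVP//B3LYP-D3(BJ)/def2-SVP in the gas phase. The enthalpy of activation is the difference in enthalpy between the saddle point and the separated molecules, with zero-point and thermal energy added to the electronic energy. This scale shows a barrier that comes to 14.4 kcal/mol above the separated molecules, in enthalpy at ωB97M-V/def2-TZVP//B3LYP-D3(BJ)/def2-SVP in the gas phase. Going from electronic energy to enthalpy at B3LYP-D3(BJ)/def2-SVP in the gas phase moves the barrier, counted from the separated molecules, by 0.6 kcal/mol: the two values count as about the same. The harmonic treatment of free energy brings a barrier that comes to 29.3 kcal/mol above the separated molecules, in free energy (harmonic, 1 atm) at ωB97M-V/def2-TZVP//B3LYP-D3(BJ)/def2-SVP in the gas phase. A change of standard state then brings a barrier that comes to 27.4 kcal/mol above the separated molecules, in free energy (harmonic, 1 M) at ωB97M-V/def2-TZVP//B3LYP-D3(BJ)/def2-SVP in the gas phase. The treatment of low modes yields a barrier that comes to 29.3 kcal/mol above the separated molecules, in free energy (low modes after Grimme, 1 atm) at ωB97M-V/def2-TZVP//B3LYP-D3(BJ)/def2-SVP in the gas phase. Its counterpart at the other standard state is a barrier that comes to 27.4 kcal/mol above the separated molecules, in free energy (low modes after Grimme, 1 M) at ωB97M-V/def2-TZVP//B3LYP-D3(BJ)/def2-SVP in the gas phase.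

The same geometries also serve for other levels: the barrier in electronic energy above the separated molecules in the gas phase, always with the saddle point and the minima on both sides as optimised at B3LYP-D3(BJ)/def2-SVP, comes to 8.1 kcal/mol at B3LYP-D3(BJ)/def2-SVP, 12.2 kcal/mol at M06-2X/6-31G(d), 17.3 kcal/mol at M06-2X/def2-TZVP, 12.3 kcal/mol at ωB97X-D/def2-SVP and 13.8 kcal/mol at ωB97M-V/def2-TZVP. With B3LYP-D3(BJ)/def2-SVP as the reference, M06-2X/6-31G(d)//B3LYP-D3(BJ)/def2-SVP gives a barrier, counted from the separated molecules, that is 4.1 kcal/mol higher, in electronic energy in the gas phase. With B3LYP-D3(BJ)/def2-SVP as the reference, M06-2X/def2-TZVP//B3LYP-D3(BJ)/def2-SVP gives a barrier, counted from the separated molecules, that is 9.2 kcal/mol higher, in electronic energy in the gas phase. With B3LYP-D3(BJ)/def2-SVP as the reference, ωB97X-D/def2-SVP//B3LYP-D3(BJ)/def2-SVP gives a barrier, counted from the separated molecules, that is 4.2 kcal/mol higher, in electronic energy in the gas phase.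

Continuum solvent comes last. At B3LYP-D3(BJ)/def2-SVP, in electronic energy, a conductor-like polarizable continuum model of toluene in place of the gas phase raises the barrier, counted from the separated molecules, by 2.1 kcal/mol. At B3LYP-D3(BJ)/def2-SVP, in electronic energy, the SMD (solvation model based on density) continuum model of toluene in place of the gas phase raises the barrier, counted from the separated molecules, by 3.2 kcal/mol. At B3LYP-D3(BJ)/def2-SVP, in electronic energy, a conductor-like polarizable continuum model of acetonitrile in place of the gas phase raises the barrier, counted from the separated molecules, by 3.9 kcal/mol. At B3LYP-D3(BJ)/def2-SVP, in electronic energy, the SMD (solvation model based on density) continuum model of acetonitrile in place of the gas phase raises the barrier, counted from the separated molecules, by 4.4 kcal/mol.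

The step leads to the ring of the product. It has a reaction energy that comes to -87.4 kcal/mol between the separate, relaxed molecules of the two sides, in electronic energy at ωB97M-V/def2-TZVP//B3LYP-D3(BJ)/def2-SVP in the gas phase. The blind forecast of -62.0 kcal/mol for the reaction energy in electronic energy between the separate, relaxed molecules of the two sides at ωB97M-V/def2-TZVP//B3LYP-D3(BJ)/def2-SVP in the gas phase proved 25.4 kcal/mol too high. The path spans a reaction energy that comes to -80.6 kcal/mol between the minima at the two ends of the path, in electronic energy at ωB97M-V/def2-TZVP//B3LYP-D3(BJ)/def2-SVP in the gas phase. The geometry's own level gives a reaction energy that comes to -74.2 kcal/mol between the minima at the two ends of the path, in electronic energy at B3LYP-D3(BJ)/def2-SVP in the gas phase.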